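`[O-][N+](=O)c1ccc(N2CCN(CC2)C)[c:5]c1N(C[CH:4]=[CH2:8])C(c1ccccc1)=O`

A: Look at the groups around C5 in `[O-][N+](=O)c1ccc(N2CCN(CC2)C)[c:5]c1N(C[CH:4]=[CH2:8])C(c1ccccc1)=O>>[O-][N+](=O)c1c2[c:5](c(cc1)N1CCN(C)CC1)[CH2:8][CH:4]CN2C(c1ccccc1)=O`. C5 is a ring carbon bearing no hydrogen, and it is the radical centre. One ring neighbour of C5 bears the piperazine ring. The other bears the amide nitrogen, and the nitro group stands on the next ring carbon beyond that.

B: And the alkene?

A: The amide nitrogen carries the benzoyl group and the allyl group, whose double bond is C8-C4. C8 is the methylene end, and C4 is joined to the carbon on the nitrogen.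

B: Which bonds change?

A: C8-C5 forms. C8-C4 drops to a single bond. No bond is drawn as breaking, and in the product the radical centre sits on C4.

A: The step is a closure of a six-membered ring by an aryl radical at an allyl group.

B: How close do C8 and C5 come at the saddle point, and has C8-C4 stretched there?

A: The calculation finds C8-C5 measuring 2.28 Å in the transition state, with C8-C4 measuring 1.35 Å at the saddle.

B: What stands on either side of those lengths?

A: The double bond shows C8-C4 of length 1.32 Å at the reactant end. The flanking picture on the other side has C8-C4 measuring 1.49 Å in the path's last minimum, with C8-C5 of length 1.51 Å at the path's end.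

B: How high is the barrier?

A: Now the energies: values are gas-phase electronic energy, measured from the minimum on the reactant side. A neural network potential named OrbMol v2 produced both geometries and energies. Closing the ring comes with a 7.0 kcal/mol barrier. One initial conformer lies behind the barrier.

B: And where does the step finish?

A: The ring-closed radical comes out with a -34.1 kcal/mol reaction energy from the first minimum to the last. The potential mimics ωB97M-V with def2-TZVPD.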